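`Cl[C:2](=[CH2:6])[CH:5]=[O:1].C1CO[CH:3]=[CH:9]C1>>Cl[C:2]1=[CH:5][O:1][C@@H:3]2OCCC[C@@H:9]2[CH2:6]1`

`F[C:2](=[CH2:6])[CH:5]=[O:1].C1CO[CH:3]=[CH:9]C1>>F[C:2]1=[CH:5][O:1][C@@H:3]2OCCC[C@@H:9]2[CH2:6]1`

As drawn, from left to right, either reaction is a hetero-Diels-Alder reaction of a heterodiene with an alkene.

The single change between the two structures is the atom on C2 of the heterodiene: chlorine in the chloro member, fluorine in the fluoro member. In each member the heterodiene is an unsaturated aldehyde, a chain of four atoms in which O1 is double-bonded to C5, C5 is singly bonded to C2, and C2 is double-bonded to the terminal methylene carbon C6. The alkene is the same molecule in both members: a six-membered ring holding one oxygen atom, with the ring double bond between C3 and C9 and that oxygen attached to C3. In both reactions two bonds form, C6-C9 and O1-C3, and no bond breaks. C5-O1, C6-C2 and C9-C3 each drop to a single bond, and C2-C5 rises to a double bond. The halogen stands on an inner carbon of the heterodiene: C2 receives no new partner, and it is next to C6, an atom that gains a bond. Each product is a fused bicycle. Its new six-membered ring runs through O1, C3, C9, C6, C2 and C5 and shares C3 and C9 with the original ring; the halogen stays on C2, now part of the double bond to C5, and C3 carries two oxygen atoms.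

At 1.0 kcal/mol or less a gap counts as too close to call; a barrier means, for both members, the height above the separated molecules; the barriers are given at B3LYP-D3(BJ)/def2-SVP, in the gas phase, all of them; both kinds of energy are computed on one set of geometries, optimised at B3LYP-D3(BJ)/def2-SVP, with the harmonic frequencies from there; to get the zero-point-corrected energy, the harmonic vibrations' zero-point energy is added to the electronic energy. In electronic energy one finds a barrier of 14.4 kcal/mol for the chloro member and of 18.2 kcal/mol for the fluoro member: the chloro member has the lower barrier, by 3.8 kcal/mol. For the chloro member the barrier in the zero-point-corrected energy is 16.3 kcal/mol, for the fluoro member it is 20.0 kcal/mol: the chloro member has the lower barrier, by 3.7 kcal/mol. Between electronic energy and the zero-point-corrected energy the two barriers move by +1.9 kcal/mol (the chloro member) and +1.8 kcal/mol (the fluoro member); the fluoro member's barrier less the chloro member's makes a gap of +3.8 kcal/mol before the change and of +3.7 kcal/mol after, a move of 0.1 kcal/mol. Among 110 counted pairs that 138 reactions of the class form, a gap moves by 0.2 kcal/mol in the median where a barrier moves by 1.7 kcal/mol (sizes alone), and by 0.2 kcal/mol or less in eight pairs of ten; the order that is called in electronic energy, in 65 pairs, stands in the zero-point-corrected energy in 64, is turned round in none and is too close to call in 1; this pair is one of those counted. When a further pair of the class is taken up, the gap in electronic energy carries over to the zero-point-corrected energy as it is, within 0.2 kcal/mol in eight cases of ten; a single barrier is another matter: its median move, 1.7 kcal/mol, is at least twice the gap's, 0.2 kcal/mol; these numbers are on the change of the kind of energy alone, not on how true the harmonic treatment is. Here the gap moves by 0.1 kcal/mol, which is within the allowance of 0.2 kcal/mol; the order of the two holds, with the chloro member the lower in electronic energy as in the zero-point-corrected energy.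

How often such an estimate holds was counted on some computed cases of the class; for further cases it may hold less often.

The electronic barriers are better taken from ωB97M-V/def2-TZVP, which on the same geometries gives 21.0 kcal/mol for the chloro member and 25.4 kcal/mol for the fluoro member.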